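On seeing the structures, the forecaster thought of a methyl group handed from an oxygen to a nitrogen. Let us put the reactant on the board, `ON[NH:7][CH2:3][O:8][CH3:9]`, and next to it the two products, `[O:8]=[CH2:3]` and `ON[NH:7][CH3:9]`. We can read the bookkeeping straight off the drawing. The methyl carbon C9 sits on O8, O8 sits on the methylene carbon C3, and C3 sits on N7. C9-N7 forms, C9-O8 breaks, C3-N7 breaks, and C3-O8 rises to a double bond. The reacting atoms N7, C3, O8 and C9 close a ring of four atoms at the transition state.

The forecaster reasoned that a methyl group bridging two heteroatoms inside such a small ring would overlap poorly with both of them. It reasoned that the new carbonyl group would repay only part of that cost, so the climb was expected to be costly. The forecaster argued that the neighbouring heteroatoms would make N7 a reluctant taker of the methyl group. The forecaster assumed that the lone pair on N7 would push toward C3, and mistakenly took this push, which would in fact shorten C3-N7, to mean that the bond should already be stretched at the saddle point. The new bond from C9 to N7 was expected to be still long there. The forecaster judged that bond making and bond breaking would be balanced, and it concluded that the transition state should be central.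

Now we go through what the optimised saddle point shows, starting with geometry. It is a proper saddle point, with a single imaginary frequency of 556i cm-1. For the bond that takes up the methyl group we find C9-N7 measuring 2.05 Å at the transition state, on its way to C9-N7 measuring 1.45 Å at the product end of the path. The blind forecast of 2.05 Å for C9-N7 at the transition state is exactly the calculated value and counts as a hit. The bond that lets the methyl group go starts with C9-O8 measuring 1.41 Å at the reactant end of the path, and the saddle point has C9-O8 measuring 2.12 Å at the transition state. Next we turn to the link between the methylene carbon and the nitrogen. Here the path begins with C3-N7 measuring 1.45 Å at the reactant end of the path, and at the top we read C3-N7 measuring 1.50 Å at the transition state. On this length, the forecast of 1.95 Å for C3-N7 is 0.45 Å longer than the calculated value.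

What moves in the imaginary mode? Of the stretching of the three forming and breaking bonds in the imaginary mode, C9-O8 makes up 49%, and of the stretching of the three forming and breaking bonds in the imaginary mode, C9-N7 makes up 47%. For the remaining bond, of the stretching of the three forming and breaking bonds in the imaginary mode, C3-N7 makes up 4%.

How high is the climb? A word on conventions: the level is ωB97M-V/def2-TZVP//B3LYP-D3(BJ)/def2-SVP in the gas phase and the energies are given in electronic energy, unless something else is named; a barrier is counted from the minimum at the reactant end of the path. Across the functionals, the barrier in electronic energy above the minimum at the reactant end of the path in the gas phase, always with the saddle point and the minima on both sides as optimised at B3LYP-D3(BJ)/def2-SVP, comes to 75.2 kcal/mol at B3LYP-D3(BJ)/def2-SVP, 80.7 kcal/mol at M06-2X/def2-TZVP and 77.3 kcal/mol at ωB97M-V/def2-TZVP. The value we keep on the board is a barrier of 77.3 kcal/mol in electronic energy above the minimum at the reactant end of the path at ωB97M-V/def2-TZVP//B3LYP-D3(BJ)/def2-SVP in the gas phase. The blind forecast of 62.0 kcal/mol for the barrier in electronic energy above the minimum at the reactant end of the path at ωB97M-V/def2-TZVP//B3LYP-D3(BJ)/def2-SVP in the gas phase lies 15.3 kcal/mol under the calculated value. The other end of the path gives a reaction energy in electronic energy between the minima at the two ends of the path at ωB97M-V/def2-TZVP//B3LYP-D3(BJ)/def2-SVP in the gas phase that comes to 13.8 kcal/mol.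

Finally we ask how far each bond has come at the top. One more convention: the charges are IAO charges and the bond orders are of Wiberg's kind, in the IAO basis, at B3LYP-D3(BJ)/def2-SVP. For the methyl transfer, C9-O8 has made 57% of its change in bond order at the transition state, and C9-N7 has made 45% of its change in bond order. For the bond that frees the carbonyl fragment, C3-N7 has made 12% of its change in bond order. The partner bond within that fragment shows a bond order of 1.17 for C3-O8. As for the sequence, along the path C9-N7 changes before C3-N7, and along the path C3-N7 lags behind C9-O8. On average the three forming and breaking bonds stand at 38% of their change in bond order at the transition state. As to where the saddle point lies on the path, the blind forecast that the transition state would be central does not hold: the transition state is early.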